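The bonds at stake in `C[CH:1]=[C:2]=O.O=[C:7]=[CH:8]Br>>C[C@@H:1]1[C:2](=O)[C@@H:8](Br)[C:7]1=O` are C1-C7 and C2-C8, which form, and C1-C2 and C8-C7, which each drop to a single bond. As drawn, no bond breaks outright, and both carbon-oxygen double bonds stay in place.

Take the partners one at a time. `C[CH:1]=[C:2]=O` is a ketene with a methyl group and a hydrogen on C1; C1 is double-bonded to C2, and C2 is double-bonded to oxygen. `O=[C:7]=[CH:8]Br` is the same kind of molecule, with a bromine and a hydrogen on C8; C8 is double-bonded to C7, and C7 carries the oxygen. Each ketene therefore brings one substituted carbon, C1 or C8, and one carbonyl carbon, C2 or C7.

The pairing is what you have to get right when you draw the product. C1 does not bond to C8, and C2 does not bond to C7. Each substituted carbon joins the carbonyl carbon of the other partner: C1 goes to C7, and C8 goes to C2. Walk around the product `C[C@H:1]1[C:7](=O)[C@H:8](Br)[C:2]1=O` and you read C1, C2, C8, C7 and back to C1, a four-membered ring made of carbon alone. C2 and C7 share no bond, and each holds a ketone oxygen. C1 and C8 also share no bond; C1 holds the methyl group, C8 holds the bromine, each keeps its hydrogen, and both are drawn with a defined configuration. One saddle point separates the paired partners from this ring.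

Each number in a solvent rests on single points at the gas-phase geometries, in electronic energy at B3LYP-D3(BJ)/def2-SVP, and is set against the gas phase; the barrier is counted from the complex of the two partners; up to 0.5 kcal/mol counts as about the same. In the calculation, the two partners meet a barrier of 14.3 kcal/mol in the gas phase. The conductor-like model lowers the barrier by 9.7 kcal/mol in acetonitrile and lowers it by 5.1 kcal/mol in toluene. SMD lowers the barrier by 10.4 kcal/mol in acetonitrile and lowers it by 4.8 kcal/mol in toluene. For acetonitrile SMD leaves the barrier 0.7 kcal/mol below the conductor-like model's, the larger of the two gaps between the models. By charge is meant the IAO charge. The labelled atoms are, as drawn, C1 with its methyl group, C2 and C7 with their oxygens, and C8 with its bromine; C1-C7 and C2-C8 form between them, and C1-C2 and C8-C7 drop to single bonds. Signs aside, the labelled atoms bear 0.15 e less charge at the transition state than at the reactant end of the path. Take 100 steps computed alike whose labelled atoms bear over 0.10 e less charge, signs aside, at the transition state: acetonitrile in the conductor-like model lowers the barrier in 31 of them, leaves it about the same in 36 and raises it in 33; this step is among the 31 with the lower barrier; in SMD acetonitrile lowers this step's barrier.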